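Both reactions start from the dienophile `[CH2:3]=[C:4](C)C=O`, whose alkene carbon C4 carries a methyl group and a formyl group, while its partner C3 is a bare methylene end. The dienes are `[CH2:6]=[CH:7][C:9](=[CH2:5])OC` and `[CH2:6]=[CH:7][C:9](=[CH2:5])F`, and they differ in one group only: a methoxy group or a fluorine on C9. Drawn with labels, the methoxy member runs `CO[C:9]([CH:7]=[CH2:6])=[CH2:5].C[C:4](C=O)=[CH2:3]>>CO[C:9]1=[CH:7][CH2:6][C@:4](C)(C=O)[CH2:3][CH2:5]1`, and the fluoro member joins the same labelled atoms. Two bonds form, C6-C4 and C5-C3, and a ring of six atoms closes, in which C7-C9 rises to a double bond while C6-C7, C9-C5 and C4-C3 drop to single bonds. The varied group thus stands on C9, which gains no new bond itself but is joined directly to C5, an atom that does. C6 lies one atom further off, beyond C7.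

The forecaster reasoned that the lone pair on the methoxy oxygen would donate strongly into the diene. It reasoned that this donation would raise the diene's occupied frontier level and narrow the gap to the dienophile's empty level. The forecaster thought that fluorine would donate only weakly and that strong inductive withdrawal would offset that donation. A fluorinated diene should then behave roughly like the parent diene. The forecaster expected the methoxy member to have the clearly lower barrier, by an amount typical of a strong donor replacing a weak one.

What follows is electronic energy at ωB97M-V/def2-TZVP on geometries from B3LYP-D3(BJ)/def2-SVP in the gas phase, with each barrier counted from the separated molecules, wherever nothing else is named. The blind forecast that the methoxy member would have the lower barrier holds: the barrier in electronic energy above the separated molecules at ωB97M-V/def2-TZVP//B3LYP-D3(BJ)/def2-SVP in the gas phase for the fluoro member, 20.9 kcal/mol, is higher than that for the methoxy member, 18.1 kcal/mol. On the size of the separation, the blind forecast of 4.0 kcal/mol for the gap by which the methoxy member would lie below the other, both barriers taken in electronic energy above the separated molecules at ωB97M-V/def2-TZVP//B3LYP-D3(BJ)/def2-SVP in the gas phase, came out 1.2 kcal/mol too large, which counts as a hit. Set side by side, the barrier in electronic energy above the separated molecules at ωB97M-V/def2-TZVP//B3LYP-D3(BJ)/def2-SVP in the gas phase of the fluoro member lies 2.8 kcal/mol above that of the methoxy member.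

What do the two transition states look like? C5 is the diene end joined to C9, and C5-C3 is the bond to ask about next. In the optimised structures, C5-C3 at the transition state of the methoxy member, 2.09 Å, is longer than that bond at the transition state of the fluoro member, 2.04 Å. The other forming bond joins C6, at the opposite end of the diene, to C4, the carbon bearing the methyl and formyl groups. For that bond, C6-C4 at the transition state of the methoxy member, 2.88 Å, is longer than that bond at the transition state of the fluoro member, 2.68 Å.

Within each member, the two forming bonds can also be compared with one another. Bond orders are Wiberg bond orders in the IAO basis, at B3LYP-D3(BJ)/def2-SVP. At the transition state of the methoxy member, C5-C3 is further along than C6-C4, and at the transition state of the fluoro member, C6-C4 is less advanced than C5-C3. As for the extent of bond making, the two forming bonds have made 27% of their change in bond order on average at the transition state of the methoxy member, and the two forming bonds have made 32% of their change in bond order on average at the transition state of the fluoro member. The transition state is early in both members. How evenly the two bonds change is given by one further figure: the synchronicity at the transition state of the fluoro member, 0.55, is larger than that at the transition state of the methoxy member, 0.41.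

At the end of the path stand the products, `COC1=CC[C@](C)(C=O)CC1` for the methoxy member and `C[C@@]1(C=O)CC=C(F)CC1` for the fluoro member, each a cyclohexene with the varied group on the ring double bond. The reaction energy in electronic energy between the separate, relaxed molecules of the two sides at ωB97M-V/def2-TZVP//B3LYP-D3(BJ)/def2-SVP in the gas phase for the methoxy member, -43.2 kcal/mol, and that for the fluoro member, -43.9 kcal/mol, are about the same. A second pair of barrier values completes the comparison: the barrier in electronic energy above the separated molecules at B3LYP-D3(BJ)/def2-SVP in the gas phase for the methoxy member, 9.2 kcal/mol, is lower than that for the fluoro member, 13.2 kcal/mol.

Does the C6-C4 distance at the transition state go along with the barrier in this pair?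

In this pair the lower barrier in electronic energy above the separated molecules at ωB97M-V/def2-TZVP//B3LYP-D3(BJ)/def2-SVP in the gas phase goes with the longer C6-C4 distance at the transition state.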